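`CC(=O)[C:5](=[CH2:6])[CH2:1][S:2][C:9]#[N:4]>>CC(=O)[C:5]([CH2:6][N:4]=[C:9]=[S:2])=[CH2:1]`

`COC(=O)C[C:5](=[CH2:6])[CH2:1][S:2][C:9]#[N:4]>>COC(=O)C[C:5]([CH2:6][N:4]=[C:9]=[S:2])=[CH2:1]`

As drawn, from left to right, either reaction is a [3,3]-sigmatropic rearrangement of an allylic cyanate or thiocyanate to an isocyanate or isothiocyanate.

One group on C5 is all that separates the two structures: the acetyl member carries an acetyl group there, its carbonyl carbon bonded directly to C5, and the (methoxycarbonyl)methyl member carries a methylene that links C5 to a methyl ester. In both reactants C5 is double-bonded to the methylene C6 and single-bonded to the methylene C1. C1 bears the thiocyanate group, with S2 bonded to C9 and C9 triply bonded to N4. Both reactions form N4-C6 and break S2-C1. C5-C6 drops to a single bond, C1-C5 rises to a double bond, C9-S2 rises to a double bond, and N4-C9, drawn triple in the reactant, is drawn double in the product. At the transition state the reacting atoms form a ring of six atoms: C1, S2, C9, N4, C6 and C5. The changed group stands on C5, which neither gains nor loses a bond and lies next to C1 and C6, the two carbons where a bond is lost and a new bond forms. Each product is an allylic isothiocyanate: N4 is bonded to C6, C9 is double-bonded to both N4 and S2, and C1 is the terminal methylene of a double bond to C5, which still carries the acetyl or (methoxycarbonyl)methyl group.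

A barrier means, for both members, the height above the reactant at its lowest located minimum; two barriers that lie 1.0 kcal/mol or less apart count as too close to call; the numbers compared are electronic energies in the gas phase; both levels are asked on one set of geometries, optimised at B3LYP-D3(BJ)/def2-SVP.

The barriers at M06-2X/def2-TZVP are 26.7 kcal/mol for the acetyl member and 27.7 kcal/mol for the (methoxycarbonyl)methyl member; the gap, 1.0 kcal/mol, is too close to call.

For the acetyl member the barrier at ωB97M-V/def2-TZVP is 27.5 kcal/mol, for the (methoxycarbonyl)methyl member it is 28.7 kcal/mol; the acetyl member's is the lower by 1.2 kcal/mol.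

Going from M06-2X/def2-TZVP to ωB97M-V/def2-TZVP, the barrier of the acetyl member moves by +0.8 kcal/mol, that of the (methoxycarbonyl)methyl member by +1.0 kcal/mol; the gap between the two, counted as the (methoxycarbonyl)methyl member's barrier less the acetyl member's, changes from +1.0 kcal/mol to +1.2 kcal/mol, by 0.2 kcal/mol.

Over 206 counted pairs, made of 148 reactions of this class, a single barrier moves by a median of 2.4 kcal/mol, the gap of a pair by a median of 0.2 kcal/mol, signs left aside; eight of ten gaps keep within 0.3 kcal/mol; of the 139 pairs whose gap is called at M06-2X/def2-TZVP, the order is kept at ωB97M-V/def2-TZVP by 134, turned round by none and too close to call for 5; the count holds this pair too.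

As for a further pair of this class, take the gap at M06-2X/def2-TZVP as the estimate of the gap at ωB97M-V/def2-TZVP, usually to within 0.3 kcal/mol; against a gap's 0.2 kcal/mol, a barrier's own median move is 2.4 kcal/mol: twice as much or more; how true either level is lies outside these numbers.

Worked on this pair: a move of 0.2 kcal/mol, within the 0.3 kcal/mol that eight of ten keep; the order of the two is too close to call at M06-2X/def2-TZVP and called at ωB97M-V/def2-TZVP, with the acetyl member the lower.

How often such an estimate holds was counted on some computed cases of the class; for further cases it may hold less often.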